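Take the reaction as it is drawn: `CO[B:8](OC)[CH2:6][C:9](C(F)(F)F)=[O:2]>>CO[B:8](OC)[O:2][C:9](C(F)(F)F)=[CH2:6]`. Which groups sit on the reacting atoms? Begin with B8. This boron carries two methoxy groups, and a single bond joins it to C6. C6 is a methylene carbon with two hydrogens, and it stands between B8 and C9. C9 is the carbonyl carbon: it has a double bond to O2 and also bears a trifluoromethyl group, whose carbon carries three fluorines. O2 is bonded to C9 alone. Neither side of the reaction holds a ring as drawn, and neither carries a formal charge. Both sides hold the same atoms, with nothing added and nothing lost.

The step drawn here, read from left to right, is a 1,3-shift of boron from carbon to oxygen in an alpha-boryl ketone.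

So which bonds change? Look at boron. The B8-C6 bond breaks, and a new bond, B8-O2, forms. That accounts for one bond made and one bond lost. What about the two bonds between C6 and O2? C6-C9 rises to a double bond, and C9-O2 drops to a single bond. And the groups that stand around these four atoms? The two methoxy groups stay on boron, and the trifluoromethyl group stays on C9. What is new in the product? Boron now bears three oxygens and has no bond to carbon, O2 bridges boron and C9, and C6 has become a methylene end on a carbon-carbon double bond.

Both barriers are electronic energies in the gas phase, counted from the reactant at its lowest located minimum, on geometries from B3LYP-D3(BJ)/def2-SVP. At B3LYP-D3(BJ)/def2-SVP this step's barrier is 32.6 kcal/mol, at B3LYP-D3(BJ)/def2-TZVP 33.7 kcal/mol: a move by +1.1 kcal/mol. Among the 50 steps of its class computed alike the median move is +1.4 kcal/mol; between +0.7 kcal/mol and +1.7 kcal/mol lie eight of ten: this step lies inside that span. In eight of ten or more of these steps the class's median, added to the barrier at B3LYP-D3(BJ)/def2-SVP, gave the barrier at B3LYP-D3(BJ)/def2-TZVP to within 0.7 kcal/mol: on a next step of the class computed alike allow for that much. For this step too the sum came within the allowance: 34.0 kcal/mol, 0.3 kcal/mol from its barrier at B3LYP-D3(BJ)/def2-TZVP; with nothing added the two barriers lie 1.1 kcal/mol apart; this step is itself among the 50 steps counted.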